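`O=[CH:3][NH:12][CH2:9][C:7]#[N:2]>>[NH:12]=[CH2:9].O=[CH:3][N+:2]#[C-:7]` is the first reaction of the case discussed here, and `[H]/N=C(/C)[N:6](O)[CH2:1][CH3:5]>>[H]/N=C(C)\[N+:6](O)=[C-:1]\[H].[CH4:5]` is the second reaction. Which of the two barriers stands higher in electronic energy, that of the cyanomethyl formamide splitting into an imine and a formyl isocyanide or that of the ethyl hydroxy amidine giving off methane, and does the gap between them remain in free energy?

The reactant of the first reaction, `O=[CH:3][NH:12][CH2:9][C:7]#[N:2]`, is a secondary formamide. Its formyl carbon C3 carries the carbonyl oxygen and one hydrogen and is bonded to the nitrogen N12. N12 bears one hydrogen and the methylene carbon C9, and C9 in turn holds the cyano group, whose carbon is C7 and whose nitrogen is N2. The chain runs from C3 by way of N12, C9 and C7 to N2, five atoms in a row, with the formyl group at one end and the nitrile nitrogen at the other. C9-C7 breaks and C3-N12 breaks, and C3-N2 forms. N12-C9 rises to a double bond. The cyano group leaves the methylene carbon and is taken up again at its nitrogen end by the formyl carbon, which itself lets go of the amide nitrogen. At the saddle point the reacting atoms form a ring of five. What remains of the middle of the chain is methanimine, `[NH:12]=[CH2:9]`, with N12 keeping its hydrogen and C9 its two. The other product, `O=[CH:3][N+:2]#[C-:7]`, is formyl isocyanide: the formyl group now sits on N2, which is drawn with a positive formal charge, and C7 is terminal and drawn with a negative one. The bond between C7 and N2 is drawn triple on both sides of the arrow. All four hydrogens stay on the atoms that held them at the start.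

The reactant of the second reaction, `[H]/N=C(/C)[N:6](O)[CH2:1][CH3:5]`, is an amidine. Its central carbon carries a methyl group, an imino nitrogen with one hydrogen, and the nitrogen N6. N6 bears a hydroxy group and an ethyl group, made up of the methylene carbon C1 and the methyl carbon C5; H1 is one of the two hydrogens on C1. C1-H1 breaks, C1-C5 breaks and C5-H1 forms. The hydrogen moves from one carbon of the ethyl group to its neighbour, and the methyl group departs with it as methane, `[CH4:5]`. C1-N6 rises to a double bond. Three of the four named atoms, C1, H1 and C5, form a ring at the saddle point, and the changing bond to N6 lies outside it. The other fragment, `[H]/N=C(C)\[N+:6](O)=[C-:1]\[H]`, keeps the amidine skeleton and the hydroxy group; C1 retains a single hydrogen, is drawn with a negative formal charge, and is doubly bonded to N6, drawn with a positive one.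

Read side by side, the drawings have several things in common. Each reactant is one open-chain molecule built around a nitrogen next to a carbon-heteroatom double bond, each gives two fragments, and in each one fragment is drawn with a pair of opposite formal charges on neighbouring atoms while the other is a neutral molecule. In each, too, a single bond from nitrogen to a methylene carbon becomes a double bond. The differences are several as well. The formamide exchanges bonds among carbon and nitrogen atoms around five centres, and a group is passed from one end of the chain to the other; the amidine changes within its ethyl group and at the nitrogen that holds it, around three centres, and the amidine unit and the hydroxy group are drawn unchanged. The molecules differ in size, in their functional groups and in the number of hydrogens they carry. What the drawings settle is connectivity and formal charge; the rest is left to the calculation. As to the atoms at the changing bonds, one or more of the bonds that form or break in the second reaction end at a hydrogen atom, in the first reaction none does; both start from one molecule and end as more than one.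

Each barrier is counted from the minimum at the reactant end of the path; all stand at ωB97M-V/def2-TZVP on geometries from B3LYP-D3(BJ)/def2-SVP in the gas phase. Zero-point and thermal terms come from a frequency calculation at B3LYP-D3(BJ)/def2-SVP, at 298.15 K. For the first reaction, in kcal/mol: 78.3 in electronic energy, 75.4 with zero-point energy, 75.8 as an enthalpy, 75.0 as a free energy (harmonic, 1 atm), 75.0 as a free energy (low modes after Grimme, 1 M). The barrier of the second reaction, kind by kind, in kcal/mol: 81.7 (electronic energy), 76.3 (with zero-point energy), 76.9 (enthalpy), 75.5 (free energy, harmonic, 1 atm), 75.7 (free energy, low modes after Grimme, 1 M). From 1 atm to 1 M neither free-energy barrier moves: in each reaction one species becomes one saddle point. The low modes' treatment after Grimme moves the first reaction's barrier by about -0.1 and the second's by about +0.2 kcal/mol in the last step, apart from the standard state.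

The formamide's exchange of bonds around five atoms leaves every hydrogen in place, and -2.9 kcal/mol is the first reaction's zero-point step; the 206 reactions from one molecule with no hydrogen among the atoms whose bonds form or break, whose changing bonds close a ring of five, have a median of -2.5, with the first tenth at -4.4 and the last at -0.4 kcal/mol: it lies between the two tenths. With H1 passing from C1 to C5 in the ethyl group, the second reaction's zero-point step, -5.4 kcal/mol, lies below the first tenth of the 830 reactions from one molecule, where a hydrogen goes from carbon to carbon: median -3.7, first and last tenth -5.2 and -2.7 kcal/mol. For the fragmentation and the methane extrusion side by side, with zero-point energy the second reaction's barrier changes by -5.4 and the first reaction's by -2.9 kcal/mol: the lower step, by 2.5 kcal/mol, is the second reaction's. Counted off the drawings, the formamide has four bonds to hydrogen and the amidine ten; the first reaction has four modes above 2,500 cm-1 in the reactant and four at the saddle point; the second has ten and nine; in both the first count equals the number of bonds to hydrogen atoms; in the second reaction one bond to hydrogen breaks, C1-H1, and one such mode is missing at the saddle point; in the first reaction none breaks and none is missing. The bond C1-H1 breaks in the amidine's ethyl group, and the modes above 2,500 cm-1 move the first reaction's barrier by +0.5 and the second's by -4.0 kcal/mol: the second reaction's part is the lower by 4.5 kcal/mol; all other modes together move the first's by -3.4 and the second's by -1.4 kcal/mol. Of the two reactions described, the methane extrusion is the one that moves a hydrogen; in this pair, as in 78 of 100 of its kind, the lower zero-point step is that of the reaction with a hydrogen among the atoms whose bonds form or break. The modes above 2,500 cm-1 are the stretches of the bonds to hydrogen; in the second reaction the one such bond that breaks has no stretch of that kind at the saddle point: it has become the motion over the barrier, which carries no zero-point energy: so the second reaction's barrier with zero-point energy falls. Between the formamide's fragmentation and the amidine's methane extrusion, in electronic energy the second reaction's barrier is the higher by 3.4 kcal/mol; in free energy (low modes after Grimme, 1 M) the two lie within 1.0 kcal/mol of each other: the gap has closed to within that mark.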